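Bonds to settle: in `C/[N:8]=[CH:5]/[CH:4]=[C:3](/C)[CH3:7]>>C[NH:8]/[CH:5]=[CH:4]\[C:3](C)=[CH2:7]`, H7-N8 has to form and H7-C7 has to break. The step drawn here, read from left to right, is a [1,5] sigmatropic shift of hydrogen from a methyl group, cis to the imine carbon and facing the lone pair of nitrogen, to the nitrogen of a 1-azadiene, giving a dienamine. Left side is `C/N=C/C=C(C)C`, a neutral open chain: N8 double-bonded to C5, then C4 double-bonded to C3. Right side is `[CH2:7]=[C:3](C)/[CH:4]=[CH:5]\[NH:8]C`, the dienamine, also a neutral open chain and an isomer of the left side. H7 is lost from C7 and ends up on N8 as a new N-H bond. C7 is a methyl carbon on the left and a methylene end on the right. The double bonds shift along the chain: C7-C3 rises to a double bond, C3-C4 drops to a single bond, C4-C5 rises to a double bond, and C5-N8 drops to a single bond. N8 carries a methyl group on both sides, and C3 carries a second methyl group beside C7. On the right, N8 and C3 are drawn cis to each other across the new double bond. Throughout this class one molecule becomes another; the geometries, the harmonic frequencies and the energies all come from one level, B3LYP-D3(BJ)/def2-SVP in the gas phase; a reaction energy here is the product side's energy less the reactant side's, taken between the reactant and the product, each at its lowest located minimum; 298.15 K, every species an ideal gas at 1 atm. The electronic reaction energy of this step, 3.6 kcal/mol, becomes 4.6 kcal/mol in free energy: the correction amounts to +1.0 kcal/mol. The number of molecules stays the same, so translation and nearly all rotation carry over: the entropy term alone comes to +0.3 kcal/mol; the remaining +0.7 kcal/mol of the correction comes from zero-point energy and thermal enthalpy. Across all classes, over 14,077 computed steps in which one molecule becomes another (none larger than 26 non-hydrogen atoms), 0.0 kcal/mol is the median correction, and from -1.7 kcal/mol to +2.8 kcal/mol lie four in five; a step of an unknown class can go by its electronic reaction energy alone, give or take 2.8 kcal/mol. Among 71 counted steps of this class the median correction is +1.2 kcal/mol; +0.7 kcal/mol to +2.0 kcal/mol holds four in five; this step lies inside that range. The class's rule gives a further step's reaction energy in free energy as its electronic reaction energy plus 1.2 kcal/mol, give or take 0.8 kcal/mol, that range's farthest reach from its median; the margins told here describe the correction's spread, not the reaction energy's accuracy. Worked on this step, the rule by the count of molecules keeps 3.6 kcal/mol; computed: 4.6 kcal/mol; 1.0 kcal/mol apart, inside the count's margin of 2.8 kcal/mol. Worked with the class's median, 3.6 kcal/mol plus 1.2 kcal/mol comes to 4.8 kcal/mol, 0.2 kcal/mol from the computed 4.6 kcal/mol, inside the class's margin of 0.8 kcal/mol; of the two the class's rule lands nearer.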